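The bonds to be made and broken stand in the labelled reaction `Fc1ccc([C:8]#[N+:3][CH-:2]/[CH:7]=[CH:10]\[CH3:5])cc1>>Fc1ccc(/[CH:8]=[N:3]/[CH:2]=[CH:7]\[CH:10]=[CH2:5])cc1`: H5-C8 forms and H5-C5 breaks. The step drawn here, read from left to right, is a [1,6] shift of hydrogen from a methyl group, cis to the dipole on the far carbon of the vinyl group, to the nitrile carbon of a C-vinyl nitrile ylide, giving a 2-azatriene. In the reactant, C8 carries a para-fluorophenyl ring and is triply bonded to N3, which bears the formal positive charge. N3 is singly bonded to C2, a carbon with one hydrogen and the formal negative charge. C2 is attached to C7, and C7 is doubly bonded to C10, which carries the methyl carbon C5. H5 is one of the three hydrogens on C5, and C8 is the sixth atom of the chain that starts at C5. In the product, C8 bears the former H5 beside the fluorophenyl ring and is doubly bonded to N3. C5-C10 rises to a double bond, which leaves C5 as a methylene end with two hydrogens. C7-C2 rises to a double bond, and C10-C7 drops to a single bond. The formal charges on N3 and C2 are gone. Counted from the reactant at its lowest located minimum: electronic energies, gas phase, geometries from B3LYP-D3(BJ)/def2-SVP throughout. Between M06-2X/def2-TZVP and ωB97M-V/def2-TZVP this step's barrier moves by -0.7 kcal/mol: from 14.0 kcal/mol to 13.3 kcal/mol. In its class, 166 steps computed alike, the same change comes to -1.0 kcal/mol in the median and to between -1.5 kcal/mol and -0.7 kcal/mol in eight of ten: this step lies at the upper edge of that span. Take what M06-2X/def2-TZVP gives for the barrier of a next step computed alike, add the class's median, and the result estimates the ωB97M-V/def2-TZVP barrier within an allowance of 0.5 kcal/mol: of the steps counted, eight of ten or more bear that out. This step's own barriers, 14.0 kcal/mol at M06-2X/def2-TZVP and 13.3 kcal/mol at ωB97M-V/def2-TZVP, differ by 0.7 kcal/mol; the class's median added gives a sum of 13.0 kcal/mol, 0.3 kcal/mol away: within the allowance. This step is not among the 166 steps counted.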